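The groups at the reacting atoms can be read directly from the drawing of `CC(C)(C)O[C:7](=[CH2:6])[CH-:3][N+:4]#[C:5]C>>CC(C)(C)O[C:7]1=[CH:3][N:4]=[C:5](C)[CH2:6]1`: a tert-butoxy group stands on C7, a methyl group stands on C5, and C6 is an unsubstituted methylene end. As drawn, from left to right, this step is a 1,5-electrocyclisation of a C-vinyl nitrile ylide. The reactant `[CH2:6]=[C:7]([CH-:3][N+:4]#[C:5]C)OC(C)(C)C` is acyclic, and the atoms that change their bonding form an open chain that runs C6, C7, C3, N4, C5. C6 carries two hydrogens and is joined to C7 by a double bond. C7 bears the oxygen of the tert-butoxy group and carries no hydrogen. C3 carries one hydrogen and the formal negative charge, and it is linked by single bonds to C7 and to N4. N4 carries the formal positive charge and is joined by a triple bond to C5, whose other neighbour is the carbon of the methyl group. The two ends of this chain, C6 and C5, are the atoms that become bonded. The step has one bond that forms, C5-C6, and none that breaks. C3-C7 rises to a double bond. C7-C6 drops to a single bond. C3-N4 is drawn as a single bond on both sides of the arrow. The triple bond at N4 is drawn as a double bond in the product. No hydrogen changes its atom: C3 carries one hydrogen and C6 two on both sides of the arrow. The bonds within the tert-butoxy group and the methyl group stand outside the list of changes. The product `C[C:5]1=[N:4][CH:3]=[C:7](OC(C)(C)C)[CH2:6]1` is a neutral five-membered ring with one nitrogen, in which C6 is a ring methylene, and the methyl and tert-butoxy groups remain on C5 and C7. Counted from the reactant at its lowest located minimum; in this class one molecule passes through the saddle point; all at B3LYP-D3(BJ)/def2-SVP, geometries and harmonic frequencies too, as an ideal gas at 298.15 K and 1 atm. From electronic to Gibbs free energy a barrier adds three changes: zero-point energy, thermal enthalpy, and entropy times minus the temperature. In electronic energy 14.5 kcal/mol, in free energy 14.7 kcal/mol: this reaction's correction comes to +0.2 kcal/mol. One molecule keeps its translation and nearly all its rotation: the entropy term alone comes to +1.2 kcal/mol. Four in five of 66 counted reactions of the class show a correction from -0.2 kcal/mol to +1.0 kcal/mol, median +0.7 kcal/mol; here it lies inside that range. What to try on a further reaction of the class: add 0.7 kcal/mol, allow a margin of 0.9 kcal/mol; at least four cases in five stayed inside that. For this reaction the sum is 15.2 kcal/mol, the computed barrier 14.7 kcal/mol: a gap of 0.5 kcal/mol, inside the margin.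

How often such an estimate holds was counted on some computed cases of the class; for further cases it may hold less often.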